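What barrier does the step `C=[CH:7][C:6](C)([OH:1])[N:5](C)[C:10](N)=[O:2]>>C=[CH:7][C:10](N)([OH:2])[N:5](C)[C:6](C)=[O:1]` have in two kinds of calculation, how does it stand among the steps of its class, and what should I allow for on a next step of that class?

The bonds to be made are C10-C7 and O2-H1, and the bonds to be broken are C6-C7 and O1-H1. What changes in this step is this: a carbon-carbon bond forms, a hydrogen-oxygen bond forms, a carbon-carbon bond breaks, a hydrogen-oxygen bond breaks, a carbon-oxygen single bond becomes a double bond and a carbon-oxygen double bond becomes a single bond; the class of this step holds steps that start from one molecule, taken from two public data sets and computed anew, that share one pattern of such changes with it. For the class it counts which bonds change and which of them share an atom, nothing else in the molecule; no member has more than 10 non-hydrogen atoms.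

The reactant is an open chain in which N5 carries a methyl group, C6 and C10. C10 is a urea carbonyl carbon, doubly bonded to O2 and also bearing an amino group. C6 is a saturated carbon with four substituents: N5, a methyl group, the hydroxyl oxygen O1 with its hydrogen H1, and a vinyl group attached through its inner carbon C7. The vinyl group ends in an unlabelled methylene. In the step, C6-O1 rises to a double bond and C10-O2 drops to a single bond. H1 passes from O1 to O2, and the vinyl group passes from C6 to C10. At the saddle point, six of the seven named atoms form a ring, and N5 is the one outside it. New in the product are the amide carbonyl at C6, which bears O1, its methyl group and N5, and a carbon C10 that bears the vinyl group, the amino group, the hydroxyl oxygen O2 with the former H1, and N5.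

The geometries come from B3LYP-D3(BJ)/def2-SVP; the barriers, electronic energies in the gas phase, count from the minimum at the reactant end of the path. From B3LYP/def2-SVP to B3LYP-D3(BJ)/def2-SVP this step's barrier goes from 74.0 kcal/mol to 72.5 kcal/mol: by -1.5 kcal/mol. Eight of ten of the 178 steps of its class computed alike show a move between -1.9 kcal/mol and 0.0 kcal/mol, with a median of -0.9 kcal/mol: this step lies inside that span. The class's median move, -0.9 kcal/mol, is smaller than the allowance, so it is the allowance that counts; what carries over to a next step computed alike is the barrier at B3LYP/def2-SVP plus the class's median, with an allowance of 1.0 kcal/mol, as an estimate of the barrier at B3LYP-D3(BJ)/def2-SVP: eight of ten or more of the counted steps lay inside. This step's own barriers, 74.0 kcal/mol at B3LYP/def2-SVP and 72.5 kcal/mol at B3LYP-D3(BJ)/def2-SVP, differ by 1.5 kcal/mol; the class's median added gives a sum of 73.1 kcal/mol, 0.6 kcal/mol away: within the allowance. The 178 steps counted include this step.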